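The bonds to be made and broken can be read off the step as drawn: `CC/[N:5]=[CH:9]/[CH:8]=[N+:1]=[N-:4]>>CC[n:5]1[cH:9][cH:8][n:1][n:4]1`. On the left, N5 and N4 stand apart, linked only through the chain of C9, C8 and N1. The one new bond is N5-N4, which forms and closes the ring. No bond is drawn as breaking: C9-C8, N5-C9 and N1-N4 stay in place and become bonds of the ring.

As drawn, from left to right, this step is a ring closure of an alpha-diazoimine to a 1,2,3-triazole.

On the left, N1 carries the formal positive charge and N4 the formal negative one. On the right, the five ring atoms are N5, C9, C8, N1 and N4, and the ethyl group sits on N5. The saddle point of this step and the minima on both sides were optimised at B3LYP-D3(BJ)/def2-SVP. Every other level named here is a single point on those geometries.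

How high is the barrier to this ring closure, and how far does that number differ from level to level?

Unless something else is named, an energy here is an electronic energy at B3LYP-D3(BJ)/def2-SVP in the gas phase, and a barrier is counted from the reactant at its lowest located minimum. The ring closes over a barrier in electronic energy above the reactant at its lowest located minimum at B3LYP-D3(BJ)/def2-SVP in the gas phase that comes to 7.7 kcal/mol.

What do the other levels give? Taking the other basis set next, the calculation has a barrier in electronic energy above the reactant at its lowest located minimum at B3LYP-D3(BJ)/6-31G(d)//B3LYP-D3(BJ)/def2-SVP in the gas phase that comes to 7.5 kcal/mol. A further single point with that basis set yields a barrier in electronic energy above the reactant at its lowest located minimum at B3LYP/6-31G(d)//B3LYP-D3(BJ)/def2-SVP in the gas phase that comes to 8.3 kcal/mol. Two levels with other functionals remain. The first brings a barrier in electronic energy above the reactant at its lowest located minimum at PBE0-D3(BJ)/def2-SVP//B3LYP-D3(BJ)/def2-SVP in the gas phase that comes to 7.8 kcal/mol. The second brings a barrier in electronic energy above the reactant at its lowest located minimum at ωB97X-D/def2-SVP//B3LYP-D3(BJ)/def2-SVP in the gas phase that comes to 9.0 kcal/mol.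

What about the energy between the two ends of the step? The geometry's own level has a reaction energy of -22.7 kcal/mol in electronic energy between the separate, relaxed molecules of the two sides at B3LYP-D3(BJ)/def2-SVP in the gas phase. The other basis set brings a reaction energy of -23.4 kcal/mol in electronic energy between the separate, relaxed molecules of the two sides at B3LYP-D3(BJ)/6-31G(d)//B3LYP-D3(BJ)/def2-SVP in the gas phase and a reaction energy of -22.3 kcal/mol in electronic energy between the separate, relaxed molecules of the two sides at B3LYP/6-31G(d)//B3LYP-D3(BJ)/def2-SVP in the gas phase. The two remaining levels yield a reaction energy of -28.7 kcal/mol in electronic energy between the separate, relaxed molecules of the two sides at PBE0-D3(BJ)/def2-SVP//B3LYP-D3(BJ)/def2-SVP in the gas phase and a reaction energy of -28.7 kcal/mol in electronic energy between the separate, relaxed molecules of the two sides at ωB97X-D/def2-SVP//B3LYP-D3(BJ)/def2-SVP in the gas phase.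

How large is each shift of the barrier, level by level? Taking the levels in the same order, set against B3LYP-D3(BJ)/def2-SVP, B3LYP-D3(BJ)/6-31G(d)//B3LYP-D3(BJ)/def2-SVP moves the barrier, counted from the reactant at its lowest located minimum, by 0.2 kcal/mol, which counts as about the same, both in electronic energy in the gas phase. Set against B3LYP-D3(BJ)/def2-SVP, B3LYP/6-31G(d)//B3LYP-D3(BJ)/def2-SVP moves the barrier, counted from the reactant at its lowest located minimum, by 0.6 kcal/mol, which counts as about the same, both in electronic energy in the gas phase. Then come the two other functionals. For the first, set against B3LYP-D3(BJ)/def2-SVP, PBE0-D3(BJ)/def2-SVP//B3LYP-D3(BJ)/def2-SVP moves the barrier, counted from the reactant at its lowest located minimum, by 0.2 kcal/mol, which counts as about the same, both in electronic energy in the gas phase. For the second, set against B3LYP-D3(BJ)/def2-SVP, ωB97X-D/def2-SVP//B3LYP-D3(BJ)/def2-SVP raises the barrier, counted from the reactant at its lowest located minimum, by 1.3 kcal/mol, both in electronic energy in the gas phase.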